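The forecaster in this case could see the structures, the bonds that change, the level and the medium, and it could see no number of the calculation. What lay before it was this reaction: `Fc1cc(F)cc([CH2:6][OH:8])c1.COC[N:5]=[CH2:4]>>Fc1cc(F)cc([CH:6]=[O:8])c1.COC[NH:5][CH3:4]`. The step drawn here, read from left to right, is an uncatalysed transfer of two hydrogens from an alcohol to an imine. Partner A is `[OH:8][CH2:6]c1cc(F)cc(F)c1`, which bears H8, C6, H6 and O8, and partner B is `[CH2:4]=[N:5]COC`, which bears C4 and N5.

In the alcohol, O8 carries H8 and C6 carries H6, and C6 stands on the ring with its two fluorines. In the imine, C4 is doubly bonded to N5. Across the arrow, H6 moves from C6 to C4, and H8 moves from O8 to N5. The bonds that form are H6-C4 and H8-N5; the bonds that break are H6-C6 and O8-H8. C6-O8 rises to a double bond, and C4-N5 drops to a single bond. What the drawing leaves open is how high the saddle point lies and how far each bond has moved there.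

The forecaster reasoned that the barrier would be governed by the intrinsic cost of breaking a strong carbon-hydrogen bond and a strong oxygen-hydrogen bond in one neutral cyclic array. It expected the fluorines and the methoxymethyl group to have no large effect on that cost. The forecaster judged that exchanging an alcohol and an imine for an aldehyde and an amine should be near neutral, and it concluded that the transition state should sit roughly midway. The forecaster pictured the transfer of H6 as the more advanced motion, and it expected H6-C6 to be stretched more than O8-H8.

The geometry comes first. For the transfer of H6, the calculation has H6-C6 measuring 1.11 Å at the reactant end of the path, then H6-C6 measuring 1.28 Å at the transition state. The forecast of 1.40 Å for H6-C6 proved 0.12 Å too long. The hydroxyl side comes next, where the optimised structures have O8-H8 measuring 0.98 Å at the reactant end of the path, then O8-H8 measuring 1.31 Å at the transition state. The forecast of 1.20 Å for O8-H8 proved 0.11 Å too short. On the receiving atoms, the optimised saddle structure has H6-C4 measuring 1.50 Å and H8-N5 measuring 1.17 Å.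

Lengths alone leave the progress of each bond open, and a second measure helps here. Bond orders are Wiberg bond orders in the IAO basis and charges are IAO charges, at B3LYP-D3(BJ)/def2-SVP. The carbon-oxygen and carbon-nitrogen bonds of the two partners carry a C6-O8 bond order of 1.27 at the transition state and a C4-N5 bond order of 1.43. Of the two bonds that break, H6-C6 has made 39% of its change in bond order, and O8-H8 has made 59% of its change in bond order. Of the two bonds that form, H6-C4 has made 36% of its change in bond order, and H8-N5 has made 59% of its change in bond order. The forecast that the transfer of H6 would be the more advanced, with H6-C6 stretched more than O8-H8, does not hold: the transfer of H8 leads. On average the four forming and breaking bonds stand at 48% of their change in bond order. As for the position along the path, the blind forecast that the transition state would be central holds: this is a central transition state.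

The remaining question is how high the saddle point lies. What follows is electronic energy at ωB97M-V/def2-TZVP on geometries from B3LYP-D3(BJ)/def2-SVP in the gas phase, with each barrier counted from the separated molecules, wherever nothing else is named. Reaching the saddle geometry costs partner A 54.0 kcal/mol of electronic energy to distort partner A into its transition-state shape at B3LYP-D3(BJ)/def2-SVP in the gas phase. Partner B needs 8.7 kcal/mol of electronic energy to distort partner B into its transition-state shape at B3LYP-D3(BJ)/def2-SVP in the gas phase. Against these stands an electronic interaction energy of -49.0 kcal/mol between the two distorted partners at the transition state at B3LYP-D3(BJ)/def2-SVP in the gas phase. On the geometries optimised at B3LYP-D3(BJ)/def2-SVP, the saddle point's and those of the minima on both sides, the barrier in electronic energy above the separated molecules in the gas phase comes to 13.6 kcal/mol at B3LYP-D3(BJ)/def2-SVP, 20.0 kcal/mol at B3LYP-D3(BJ)/def2-TZVP, 12.5 kcal/mol at PBE0-D3(BJ)/def2-SVP, 18.3 kcal/mol at ωB97X-D/def2-SVP and 25.4 kcal/mol at ωB97M-V/def2-TZVP. The blind forecast of 38.0 kcal/mol for the barrier in electronic energy above the separated molecules at ωB97M-V/def2-TZVP//B3LYP-D3(BJ)/def2-SVP in the gas phase proved 12.6 kcal/mol too high.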